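The ring in `C[N:9]1[C:3](=[O:6])[C:2](=O)[C:4](Cl)=[C:5]1c1ccc(F)cc1` has five atoms. N9 carries a methyl group and is bonded to C3 and C5. C3 is a carbonyl carbon with its oxygen O6, and C2 next to it is a second carbonyl carbon. C4 carries a chlorine atom, and C5 carries a fluorophenyl group. The step as drawn is `C[N:9]1[C:3](=[O:6])[C:2](=O)[C:4](Cl)=[C:5]1c1ccc(F)cc1>>C/[N:9]=[C:5](\c1ccc(F)cc1)[C:4](Cl)=[C:2]=O.[C-:3]#[O+:6]`. As drawn, from left to right, this step is a loss of carbon monoxide from a pyrrole-2,3-dione to an imidoylketene. N9-C3 and C3-C2 break. C3 leaves the ring with O6 as `[C-]#[O+]`. The remaining atoms open to the chain `C/[N:9]=[C:5](/[C:4](Cl)=[C:2]=O)c1ccc(F)cc1`. N9-C5 rises to a double bond, C4-C5 drops to a single bond, and C2-C4 rises to a double bond.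

From the structures, the forecaster reasoned that the bond between the two acyl carbons should be weak. It reasoned that the amide bond to N9 should be stronger and the costly part of the step. The forecaster expected the nitrogen lone pair to feed the new imine double bond, and it expected the aryl group on C5 to conjugate with that imine. The forecaster pictured both bonds loosening in one transition state. The forecaster reasoned that two single bonds would be traded for a very strong carbon-oxygen triple bond and two new pi bonds, but it mistakenly left out the loss of the C4-C5 pi bond. It reasoned that losing the cyclic amide would still leave the electronic balance uphill.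

Now the climb itself. Energies are given in electronic energy at ωB97M-V/def2-TZVP//B3LYP-D3(BJ)/def2-SVP in the gas phase, unless something else is named, and a barrier is counted from the reactant at its lowest located minimum. The calculation finds a barrier in electronic energy above the reactant at its lowest located minimum at ωB97M-V/def2-TZVP//B3LYP-D3(BJ)/def2-SVP in the gas phase that comes to 47.5 kcal/mol. The blind forecast of 38.0 kcal/mol for the barrier in electronic energy above the reactant at its lowest located minimum at ωB97M-V/def2-TZVP//B3LYP-D3(BJ)/def2-SVP in the gas phase lies 9.5 kcal/mol under the calculated value. The minimum at the reactant end of the path serves as a second starting point, and from it the step shows a barrier in electronic energy above the minimum at the reactant end of the path at ωB97M-V/def2-TZVP//B3LYP-D3(BJ)/def2-SVP in the gas phase that comes to 47.5 kcal/mol.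

The same geometries can also be scored at other levels. On the geometries optimised at B3LYP-D3(BJ)/def2-SVP, the saddle point's and those of the minima on both sides, the barrier in electronic energy above the reactant at its lowest located minimum in the gas phase comes to 50.7 kcal/mol at B3LYP-D3(BJ)/def2-SVP, 49.1 kcal/mol at B3LYP/6-31G(d), 50.4 kcal/mol at M06-2X/6-31G(d), 51.4 kcal/mol at ωB97X-D/def2-TZVP and 47.5 kcal/mol at ωB97M-V/def2-TZVP. Taken one at a time, in electronic energy in the gas phase, the change from B3LYP-D3(BJ)/def2-SVP to B3LYP/6-31G(d)//B3LYP-D3(BJ)/def2-SVP lowers the barrier, counted from the reactant at its lowest located minimum, by 1.6 kcal/mol. Next, in electronic energy in the gas phase, the change from B3LYP-D3(BJ)/def2-SVP to M06-2X/6-31G(d)//B3LYP-D3(BJ)/def2-SVP moves the barrier, counted from the reactant at its lowest located minimum, by 0.3 kcal/mol, which counts as about the same. In the same way, in electronic energy in the gas phase, the change from B3LYP-D3(BJ)/def2-SVP to ωB97X-D/def2-TZVP//B3LYP-D3(BJ)/def2-SVP moves the barrier, counted from the reactant at its lowest located minimum, by 0.7 kcal/mol, which counts as about the same.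

Solvent comes in last. Going from the gas phase to a conductor-like polarizable continuum model of toluene at B3LYP-D3(BJ)/def2-SVP, in electronic energy, raises the barrier, counted from the reactant at its lowest located minimum, by 2.9 kcal/mol. Changing the model, going from the gas phase to the SMD (solvation model based on density) continuum model of toluene at B3LYP-D3(BJ)/def2-SVP, in electronic energy, raises the barrier, counted from the reactant at its lowest located minimum, by 4.8 kcal/mol. Changing the solvent, going from the gas phase to a conductor-like polarizable continuum model of acetonitrile at B3LYP-D3(BJ)/def2-SVP, in electronic energy, raises the barrier, counted from the reactant at its lowest located minimum, by 5.6 kcal/mol. Changing the model once again, going from the gas phase to the SMD (solvation model based on density) continuum model of acetonitrile at B3LYP-D3(BJ)/def2-SVP, in electronic energy, raises the barrier, counted from the reactant at its lowest located minimum, by 7.4 kcal/mol.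

Where does the step lead? The path ends on a reaction energy in electronic energy between the minima at the two ends of the path at ωB97M-V/def2-TZVP//B3LYP-D3(BJ)/def2-SVP in the gas phase that comes to 34.1 kcal/mol. The optimisation level gives a reaction energy in electronic energy between the minima at the two ends of the path at B3LYP-D3(BJ)/def2-SVP in the gas phase that comes to 43.0 kcal/mol. The separated products show a reaction energy in electronic energy between the separate, relaxed molecules of the two sides at ωB97M-V/def2-TZVP//B3LYP-D3(BJ)/def2-SVP in the gas phase that comes to 36.3 kcal/mol. The blind forecast of 8.0 kcal/mol for the reaction energy in electronic energy between the separate, relaxed molecules of the two sides at ωB97M-V/def2-TZVP//B3LYP-D3(BJ)/def2-SVP in the gas phase lies 28.3 kcal/mol under the calculated value.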